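`c1coc(/[CH:2]=[CH:5]/[CH:8]=[CH2:9])c1.CCC[CH:3]=[O:4]`

Each diene here carries one group on its terminal carbon C2 and only hydrogens on the other terminus C9, a methylene end: `C=C/C=C/c1ccco1` bears a 2-furyl group and `C=C/C=C/SC` a methylthio group. The partner in both reactions is butanal, `CCC[CH:3]=[O:4]`, whose carbonyl carbon C3 holds a propyl chain and a hydrogen. Drawn out with labels, the two reactions are `c1coc(/[CH:2]=[CH:5]/[CH:8]=[CH2:9])c1.CCC[CH:3]=[O:4]>>CCC[C@@H:3]1[CH2:9][CH:8]=[CH:5][C@@H:2](c2ccco2)[O:4]1` and `CS/[CH:2]=[CH:5]/[CH:8]=[CH2:9].CCC[CH:3]=[O:4]>>CCC[C@H:3]1[CH2:9][CH:8]=[CH:5][C@H:2](SC)[O:4]1`. In each, C9-C3 forms and C2-O4 forms, closing a ring of six atoms that contains one oxygen. C3-O4 drops to a single bond, C9-C8 drops to a single bond, C5-C2 drops to a single bond, and C8-C5 gains double-bond character. Both transition states considered are exo. The one change therefore sits directly on an atom that gains a bond, with the 2-furyl group attached through a ring carbon and the methylthio group through sulfur.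

From these structures the forecaster reasoned that the barrier would drop as the diene became a better donor. It expected both groups to act as donors. The forecaster pictured partial cationic character on C2 in the transition state and thought that the sulfur lone pair would stabilise it strongly. It assumed that donation from the 2-furyl group would disturb that ring. The forecaster also reasoned that conjugation in the starting diene would be partly lost on the way to the transition state. It concluded that the methylthio diene would have the lower barrier and that the gap would be clear.

Unless something else is named, an energy here is an electronic energy at ωB97M-V/def2-TZVP on geometries from B3LYP-D3(BJ)/def2-SVP in the gas phase and a barrier is counted from the separated molecules. The blind forecast that the methylthio member would have the lower barrier holds: the barrier in electronic energy above the separated molecules at ωB97M-V/def2-TZVP//B3LYP-D3(BJ)/def2-SVP in the gas phase for the methylthio member, 23.5 kcal/mol, is lower than that for the 2-furyl member, 26.5 kcal/mol. As to the size of the gap, the blind forecast of 2.0 kcal/mol for the gap by which the methylthio member would lie below the other, both barriers taken in electronic energy above the separated molecules at ωB97M-V/def2-TZVP//B3LYP-D3(BJ)/def2-SVP in the gas phase, came out 1.0 kcal/mol too small, which counts as a hit. In the calculation, with the methylthio group on C2 in place of the 2-furyl group, the barrier in electronic energy above the separated molecules at ωB97M-V/def2-TZVP//B3LYP-D3(BJ)/def2-SVP in the gas phase of the methylthio member lies 3.0 kcal/mol below that of the 2-furyl member.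

The transition states come next, beginning with the two forming bonds. Bond orders are Wiberg bond orders in the IAO basis, at B3LYP-D3(BJ)/def2-SVP. For the pair of bonds in each member, C9-C3 is further along than C2-O4 at the transition state of the 2-furyl member, and C9-C3 is further along than C2-O4 at the transition state of the methylthio member. Setting the two saddle points beside each other, the two members are about the same in the mean share of their change in bond order that the two forming bonds have made, the share of its change in bond order that C9-C3 has made, the share of its change in bond order that C2-O4 has made and the synchronicity, all at the transition state.

The step ends in the closed rings `CCC[C@@H]1CC=C[C@@H](c2ccco2)O1` and `CCC[C@H]1CC=C[C@H](SC)O1`. For these end points, the calculation has it that the reaction energy in electronic energy between the separate, relaxed molecules of the two sides at ωB97M-V/def2-TZVP//B3LYP-D3(BJ)/def2-SVP in the gas phase for the methylthio member, -29.7 kcal/mol, is lower than that for the 2-furyl member, -24.1 kcal/mol. On the level used for the geometries, the barrier in electronic energy above the separated molecules at B3LYP-D3(BJ)/def2-SVP in the gas phase for the 2-furyl member, 21.4 kcal/mol, is higher than that for the methylthio member, 18.5 kcal/mol.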